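The forecaster thought that nothing in these two structures would help the reaction along. The reaction as drawn is `C[CH3:6].[H]/N=[C:3](/C)[N:2](O)O>>[H]/N=[C:3](/C)[CH2:6]C.O[NH:2]O`. Partner A is `C[CH3:6]`, which bears C6 and H6, and partner B is `[H]/N=[C:3](/C)[N:2](O)O`, which bears N2 and C3. Partner A holds nothing but carbon-carbon and carbon-hydrogen single bonds. In partner B, C3 carries a methyl group, a double bond to an imine nitrogen, and N2, while N2 carries two hydroxyl groups. Reading across the arrow, C6 replaces N2 on C3, and H6 moves from C6 to N2. Two bonds form, C3-C6 and N2-H6, and two break, C6-H6 and N2-C3. At the transition state the reacting atoms make a ring of four atoms.

The forecaster reasoned that the methyl carbon would be no nucleophile and that its hydrogen would not be acidic. It argued that no lone pair or pi system would be placed to relay electrons around the ring. The hydroxyl groups should weaken N2-C3 somewhat and should make N2 a reasonable acceptor for the hydrogen. The double bond at C3 might absorb some of the change at that carbon, but the forecaster judged these effects minor. It reasoned that the cost of cleaving an alkane carbon-hydrogen bond with no metal or radical assistance would dominate. The forecaster guessed a figure for the barrier on those grounds.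

The forecaster judged the step near neutral, since it would trade a strong carbon-hydrogen bond and a weak carbon-nitrogen bond for a carbon-carbon bond and a nitrogen-hydrogen bond. It reasoned that no strong driving force would pull the transition state toward either end. It expected H6 to sit roughly between C6 and N2, and it guessed a figure for each of those two distances. A central geometry overall was what the forecaster expected.

Now to the energies, where barriers are counted from the complex of the two partners; unless something else is named they are given in electronic energy, in the gas phase, at ωB97M-V/def2-TZVP//B3LYP-D3(BJ)/def2-SVP. A first figure for the climb is a barrier of 84.5 kcal/mol in electronic energy above the separated molecules at B3LYP-D3(BJ)/def2-SVP in the gas phase. The figure to hold on to is a barrier of 92.7 kcal/mol in electronic energy above the complex of the two partners at ωB97M-V/def2-TZVP//B3LYP-D3(BJ)/def2-SVP in the gas phase. The blind forecast of 70.0 kcal/mol for the barrier in electronic energy above the complex of the two partners at ωB97M-V/def2-TZVP//B3LYP-D3(BJ)/def2-SVP in the gas phase was 22.7 kcal/mol too low. Across the whole step, the calculation gives a reaction energy in electronic energy between the minima at the two ends of the path at ωB97M-V/def2-TZVP//B3LYP-D3(BJ)/def2-SVP in the gas phase that comes to -4.2 kcal/mol.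

Where does the energy go on the way up? Bending each molecule into its final shape has a price, and the electronic distortion energy of partner B at B3LYP-D3(BJ)/def2-SVP in the gas phase, 63.9 kcal/mol, is larger than that of partner A, 22.4 kcal/mol. Next comes an electronic interaction energy of -1.7 kcal/mol between the two distorted partners at the transition state at B3LYP-D3(BJ)/def2-SVP in the gas phase. For the frontier orbitals, the gap from the HOMO of partner B to the LUMO of partner A at B3LYP-D3(BJ)/def2-SVP, 8.6 eV, is smaller than the gap from the HOMO of partner A to the LUMO of partner B at B3LYP-D3(BJ)/def2-SVP, 9.2 eV.

A chemist then wants to see the geometry of the saddle point, beginning with the hydrogen. In partner A, the path starts with C6-H6 measuring 1.10 Å at the reactant end of the path and arrives at C6-H6 measuring 1.33 Å at the transition state. The forecast of 1.40 Å for C6-H6 was 0.07 Å too long, which counts as a hit. On the nitrogen side, the product end has N2-H6 measuring 1.03 Å at the product end of the path, and the saddle point has N2-H6 measuring 1.51 Å at the transition state. The forecast of 1.30 Å for N2-H6 was 0.21 Å too short. For the two bonds at C3, the optimised saddle point has C3-C6 measuring 2.03 Å and N2-C3 measuring 2.13 Å. Their reference values are C3-C6 measuring 1.51 Å at the product end of the path and N2-C3 measuring 1.43 Å at the reactant end of the path.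

Lengths are only part of what a bench chemist would ask about, so the electrons come next. For this part, charges are IAO charges and bond orders are Wiberg bond orders in the IAO basis, at B3LYP-D3(BJ)/def2-SVP. Partner A has given up 0.27 e of charge at the transition state, and partner B has taken up 0.27 e of charge at the transition state. At the nitrogen, the path takes us from N2 with a charge of 0.09 e at the reactant end of the path to N2 with a charge of -0.11 e at the transition state. For the moving hydrogen, the path runs from H6 with a charge of 0.13 e at the reactant end of the path to H6 with a charge of 0.26 e at the transition state.

How far has each bond come at the top? Of the forming bonds, the structure has C3-C6 with a bond order of 0.37 and N2-H6 with a bond order of 0.20. Of the breaking bonds, it has C6-H6 with a bond order of 0.37 and N2-C3 with a bond order of 0.32. As a share of the full change, C3-C6 has covered 37% of the way to its product bond order, and N2-H6 has covered 22% of the way to its product bond order. On the breaking side, C6-H6 has covered 62% of the way to its product bond order, and N2-C3 has covered 68% of the way to its product bond order. Comparing bonds across the ring, C6-H6 is further along than N2-H6 at the transition state, and at the transition state, C3-C6 is less advanced than N2-C3. On average the four forming and breaking bonds stand at 47% of their change in bond order at the transition state. The blind forecast that the transition state would be central holds: the saddle point is central.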